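Let us start with what is drawn on the board. The diene is `Cl[c:1]1[cH:6][cH:3][cH:2]o1`, a five-membered ring with one oxygen. C1 carries the chlorine and sits next to the ring oxygen; C2 sits on the other side of that oxygen and carries a hydrogen. C6 and C3 lie between them. The partner is `O=C1[CH:5]=[CH:9]C(=O)C(F)=C1`, a six-membered ring with two carbonyl groups. C5 and C9 each carry a hydrogen and each sit next to one carbonyl carbon, and the fluorine stands on the other double bond of the ring. C1-C5 forms and C2-C9 forms, so a ring closes with the oxygen as a bridge, and we arrive at `O=C1C(F)=CC(=O)[C@@H:5]2[C@H:9]1[C@@H:2]1[CH:3]=[CH:6][C@@:1]2(Cl)O1`. In the same step C1-C6 drops to a single bond, C3-C2 drops to a single bond, C5-C9 drops to a single bond, and C6-C3 rises to a double bond. At the transition state the reacting atoms form a ring of six atoms, and the shape is endo.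

What would one expect before any number? The forecaster reasoned that the two carbonyl groups and the fluorine would make the C5 and C9 double bond a good acceptor. It reasoned that the cyclic diene would give up its special stabilisation on addition, and that this should push the barrier up and cut the energy released. The forecaster thought that the chlorine on C1 would make the two new bonds form unevenly, which should ease the climb somewhat.

Now we need an energy, and here is our convention: energies are given in electronic energy at ωB97M-V/def2-TZVP//B3LYP-D3(BJ)/def2-SVP in the gas phase, unless something else is named, and a barrier is counted from the separated molecules. For the saddle point we then write down a barrier of 13.7 kcal/mol in electronic energy above the separated molecules at ωB97M-V/def2-TZVP//B3LYP-D3(BJ)/def2-SVP in the gas phase. On that height, the blind forecast of 13.5 kcal/mol for the barrier in electronic energy above the separated molecules at ωB97M-V/def2-TZVP//B3LYP-D3(BJ)/def2-SVP in the gas phase lies 0.2 kcal/mol under the calculated value and counts as a hit. The product side comes out with a reaction energy of -13.9 kcal/mol in electronic energy between the separate, relaxed molecules of the two sides at ωB97M-V/def2-TZVP//B3LYP-D3(BJ)/def2-SVP in the gas phase. The blind forecast of -14.0 kcal/mol for the reaction energy in electronic energy between the separate, relaxed molecules of the two sides at ωB97M-V/def2-TZVP//B3LYP-D3(BJ)/def2-SVP in the gas phase lies 0.1 kcal/mol under the calculated value and counts as a hit.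

The same saddle point carries other numbers as well. As we walk along the kinds of energy, going from electronic energy to electronic energy with zero-point energy at B3LYP-D3(BJ)/def2-SVP in the gas phase moves the barrier, counted from the separated molecules, by 0.8 kcal/mol, which counts as about the same. The enthalpy of activation is the difference in enthalpy, thermal contributions included, between the transition state and the starting molecules. For that step, going from electronic energy to enthalpy at B3LYP-D3(BJ)/def2-SVP in the gas phase moves the barrier, counted from the separated molecules, by 0.4 kcal/mol, which counts as about the same. Next on the board, going from electronic energy to free energy (harmonic, 1 atm) at B3LYP-D3(BJ)/def2-SVP in the gas phase raises the barrier, counted from the separated molecules, by 14.4 kcal/mol. With the other treatment of the low modes, going from electronic energy to free energy (low modes after Grimme, 1 atm) at B3LYP-D3(BJ)/def2-SVP in the gas phase raises the barrier, counted from the separated molecules, by 15.0 kcal/mol. Changing the standard state, the calculation leaves us with a barrier of 26.3 kcal/mol in free energy (harmonic, 1 M) above the separated molecules at ωB97M-V/def2-TZVP//B3LYP-D3(BJ)/def2-SVP in the gas phase.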